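The bonds that have to be made and broken carry their atom labels in the reaction as drawn: `CC(C)[C:1](C)=[C:4]=O.COC(=O)[CH:5]=[O:8]>>COC(=O)[C@@H:5]1[C@:1](C)(C(C)C)[C:4](=O)[O:8]1`. The step drawn here, read from left to right, is a [2+2] cycloaddition of a ketene with a carbonyl compound to a beta-lactone. The ketene is `CC(C)[C:1](C)=[C:4]=O`: its central carbon, C4, stands between two double bonds, one to the terminal oxygen and one to C1. C1 is the substituted end of this cumulated unit; it bears a methyl group and an isopropyl group and carries no hydrogen. The carbonyl partner is `COC(=O)[CH:5]=[O:8]`, the methyl ester of glyoxylic acid. Its aldehyde carbon, C5, carries one hydrogen and is joined directly to the carbonyl carbon of the ester group, and its double bond runs to O8. Both molecules are neutral, and neither contains a ring. Two bonds form between them: C1-C5 joins carbon to carbon, and C4-O8 joins the central ketene carbon to the aldehyde oxygen. Neither of the two double bonds at the reacting atoms is severed outright: C1-C4 drops to a single bond, and C5-O8 drops to a single bond. The terminal oxygen of the ketene takes part in none of these changes, and the ester group and the isopropyl group stand outside them as well. New in `COC(=O)[C@@H:5]1[C@:1](C)(C(C)C)[C:4](=O)[O:8]1` is a four-membered ring of three carbons and one oxygen, in which C4 keeps its exocyclic carbonyl oxygen; C1 is now a quaternary carbon, and C5 is a stereocentre bearing the ester group, with C1 drawn as a second one. Barriers from the separated molecules, in electronic energy, in the gas phase, on geometries optimised at B3LYP-D3(BJ)/def2-SVP. +4.4 kcal/mol: by so much this step's barrier moves from B3LYP-D3(BJ)/def2-SVP, 18.4 kcal/mol, to ωB97M-V/def2-TZVP, 22.8 kcal/mol. For that change the class's median is +4.8 kcal/mol over 357 steps computed alike; eight of ten lie between +3.5 kcal/mol and +6.6 kcal/mol; this step lies inside that span. In eight of ten or more of these steps the class's median, added to the barrier at B3LYP-D3(BJ)/def2-SVP, gave the barrier at ωB97M-V/def2-TZVP to within 1.8 kcal/mol: on a next step of the class computed alike allow for that much. This step's own sum, 23.2 kcal/mol, misses its barrier at ωB97M-V/def2-TZVP by 0.4 kcal/mol: within the allowance.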